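Starting from the groups as drawn: `C1CO[B:4]([CH2:2][CH:5]=[CH2:3])O1.FC(F)(F)[CH:8]=[O:7]>>FC(F)(F)[C@@H:8]([CH2:3][CH:5]=[CH2:2])[O:7][B:4]1OCCO1`. On the left, B4 sits in a five-membered ring with two oxygen atoms and a two-carbon bridge, and its third bond goes to C2, the methylene end of an allyl group. C2 is joined to C5, and C5 carries the double bond to C3, the terminal methylene. In the other partner, C8 carries a trifluoromethyl group, one hydrogen and the double bond to O7.

Now the right-hand side. O7 is bound to B4 and to C8, and C8 is bound to C3. So the allyl group has left boron and sits on the aldehyde carbon through its other end. Bond by bond: C3-C8 forms. B4-O7 forms. C2-B4 breaks. C3-C5 drops to a single bond, C5-C2 rises to a double bond, and O7-C8 drops to a single bond. That makes two bonds formed and one broken, with three changes of order, all in the same step.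

The labels keep the two methylene ends of the allyl group apart: C2, which held boron, ends as the terminal alkene carbon, and C3, which held the double bond, ends on C8. B4 keeps its ring and its two ring oxygens, and its third bond now goes to O7. C8 ends with four different groups: trifluoromethyl, hydrogen, O7 and the allyl chain through C3.

At the saddle point the reacting atoms form a ring of six atoms, a boat, running B4, C2, C5, C3, C8, O7 and back to B4. How high is the climb to it?

Energies are electronic, at B3LYP-D3(BJ)/def2-SVP; the barrier is counted from the complex of the two partners; each number in a solvent rests on single points at the gas-phase geometries and is set against the gas phase; 0.5 kcal/mol or less counts as about the same. The calculation gives this allyl transfer a barrier of 10.8 kcal/mol in the gas phase. For acetonitrile, the conductor-like model lowers the barrier by 0.7 kcal/mol; SMD lowers it by 0.4 kcal/mol: the second counts as about the same as in the gas phase. For toluene, the conductor-like model lowers the barrier by 0.4 kcal/mol; SMD lowers it by 0.1 kcal/mol: both count as about the same as in the gas phase. In the conductor-like model the barrier comes out about the same in acetonitrile and in toluene: 0.3 kcal/mol apart. By charge is meant the IAO charge. The labelled atoms are B4, O7, C2, C3, C5 and C8 as drawn: C3-C8 and B4-O7 are the new bonds, C2-B4 breaks, C3-C5 and O7-C8 each drop to a single bond, and C5-C2 rises to a double bond. The labelled atoms bear 0.24 e less charge, whatever its sign, at the transition state than at the reactant end of the path. In every 100 steps computed alike whose labelled atoms bear over 0.10 e less charge, signs aside, at the transition state, acetonitrile in the conductor-like model lowers the barrier in 31, raises it in 33 and leaves it about the same in 36: this step belongs to the 31 with the lower barrier; in SMD acetonitrile leaves this step's barrier about the same.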